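`CC(C)(C)C1([S@@H+:2][SiH2-:1])CC1>>CC(C)(C)C1([S:2][SiH3:1])CC1`

`c1ccc(C2([S@H+:2][SiH2-:1])CC2)cc1>>c1ccc(C2([S:2][SiH3:1])CC2)cc1`

Each of the two reactions drawn here, read from left to right, is a shift of a hydrogen from sulfur to silicon in the Lewis adduct of a silylene with a single thiol molecule, the second half of the insertion into the S-H bond, computed in the gas phase.

Same in both: the reacting core. Si1 carries two hydrogens and a formal negative charge, and it is attached to S2, which carries H2 and a formal positive charge. The remaining bond of S2 goes to a carbon of a cyclopropane ring. Note to self on the bonds, identical for the tert-butyl member and the phenyl member: Si1-H2 forms and S2-H2 breaks. The ring has three carbons, and its bonds are drawn alike on both sides of the arrow.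

The one thing changed is the group on the ring carbon that holds sulfur: a tert-butyl group, with a central carbon bearing three methyl groups, in the tert-butyl member, and a phenyl ring, attached through one of its six carbons, in the phenyl member. So the group sits on the carbon next to S2, a carbon whose own bonds are drawn unchanged. It is attached to neither S2 nor Si1.

Both products are neutral, with the formal charges gone. Si1 ends up with three hydrogens, the former H2 among them, and S2 with none, leaving sulfur between the silyl group and the substituted ring carbon.

The energies at both levels rest on the geometries optimised at B3LYP-D3(BJ)/def2-SVP; the zero of both barriers is the reactant at its lowest located minimum; every barrier below is an electronic energy in the gas phase; no lower barrier is named where the two lie within 1.0 kcal/mol.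

At B3LYP-D3(BJ)/def2-SVP the calculation gives 17.5 kcal/mol for the tert-butyl member and 15.4 kcal/mol for the phenyl member, a gap of 2.1 kcal/mol with the phenyl member as the lower.

At B3LYP-D3(BJ)/def2-TZVP the barrier is 19.0 kcal/mol for the tert-butyl member and 16.9 kcal/mol for the phenyl member: the phenyl member has the lower barrier, by 2.1 kcal/mol.

The barriers move by +1.5 kcal/mol for the tert-butyl member and by +1.5 kcal/mol for the phenyl member between B3LYP-D3(BJ)/def2-SVP and B3LYP-D3(BJ)/def2-TZVP: taken as the phenyl member's barrier less the tert-butyl member's, the gap is -2.1 kcal/mol before the change and after, the same to the tenth.

With 123 pairs of 117 reactions of this class counted, barriers move by 1.3 kcal/mol in the median, gaps by 0.2 kcal/mol, each taken without its sign; in eight of ten pairs the gap moves by 0.4 kcal/mol at most; where the gap is called at B3LYP-D3(BJ)/def2-SVP, in 50 pairs, the order holds at B3LYP-D3(BJ)/def2-TZVP in 41, turns in none and is too close to call in 9; this pair is one of those counted.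

Where a further pair of the class comes in, what the gap is at B3LYP-D3(BJ)/def2-SVP serves as the estimate at B3LYP-D3(BJ)/def2-TZVP, and eight of ten stay within 0.4 kcal/mol of that; against a gap's 0.2 kcal/mol, a barrier's own median move is 1.3 kcal/mol: twice as much or more; what is counted is what the change of level does to a pair's gap, not the error of either level.

This pair's gap moves by 0.0 kcal/mol, within the allowance of 0.4 kcal/mol; the phenyl member has the lower barrier at B3LYP-D3(BJ)/def2-SVP and at B3LYP-D3(BJ)/def2-TZVP alike: the order holds.

How often such an estimate holds was counted on some computed cases of the class; for further cases it may hold less often.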